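How far along its path does the saddle point lie when two bromine-bearing ketenes combine, and does this step go with the others of its class?

Start with the groups at the reacting atoms, as the drawing gives them: `O=[C:9]=[CH:5]Br.BrC=[C:8]=[O:1]>>O=[C:9]1[C@H:5](Br)/[C:8](=C/Br)[O:1]1`. Both molecules are the same compound, a ketene with one bromine and one hydrogen on its end carbon, and the labels tell the two apart. In the left-hand molecule, C5 is that end carbon: it carries the bromine and the hydrogen directly and is doubly bonded to C9. C9 is the central ketene carbon, with a terminal oxygen on its other side and neither hydrogen nor halogen of its own. In the right-hand molecule, the reacting atoms are C8, the central ketene carbon, and O1, its terminal oxygen. The bromine there stands one atom away from C8, on the unlabelled end carbon, which also holds a hydrogen. One molecule thus reacts through its carbon-carbon double bond, the other through its carbon-oxygen double bond.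

As drawn, from left to right, this step is a [2+2] cycloaddition of two ketenes to a 4-alkylidene beta-lactone (the diketene type).

Now take the bonds one at a time. C5-C8 forms: the bromine-bearing carbon of the left-hand molecule joins the central carbon of the right-hand one. C9-O1 forms: the central carbon of the left-hand molecule joins the oxygen of the right-hand one. Those are the two new bonds. C5-C9 drops to a single bond, and C8-O1 drops to a single bond. Go round the atoms: C5 to C8, C8 to O1, O1 to C9, C9 back to C5, so a ring closes. The product has a four-membered ring of three carbons and one oxygen.

Then see what each atom ends up with. C9 keeps its terminal oxygen as a carbonyl group and is bonded to O1 in the ring. C5 is a ring carbon bearing the bromine and the hydrogen, and it is the stereocentre of the product, next to the carbonyl group. C8 keeps its double bond to the unlabelled carbon, which now stands outside the ring with its own bromine and hydrogen.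

That leaves the path from the two ketenes to the product: where on it does the saddle point stand, measured by the two new bonds?

A bond's progress is the share made of its change in Wiberg bond order from end to end of the path; the energies, electronic, in the gas phase, at B3LYP-D3(BJ)/def2-SVP, count from the complex of the two partners. This step's barrier is 16.4 kcal/mol and its reaction energy -29.9 kcal/mol. The saddle point has C5-C8 at 1.76 Å (bond order 0.57) and C9-O1 at 2.61 Å (bond order 0.09). The 251 steps of its class, computed alike, have a median of 33% for how far the two forming bonds have come at the saddle point, and eight of ten lie between 26% and 44%; here it is 33% on the mean: this step lies inside that span. These steps split at their median reaction energy, -30.8 kcal/mol: the more downhill half has its saddle points at a median of 28%, the other half at 39%: in this class the bonds have come less far at the saddle points of the more downhill steps; this step is of the less downhill half. Its class beside two others computed alike, in the order of their median reaction energies; each gives that median and the median of how far the bonds have come at the saddle points: 258 steps of the kind a 1,3-dipolar cycloaddition of an azomethine ylide to an alkene: -43.0 kcal/mol, 27%; this step's own class, 251 steps: -30.8 kcal/mol, 33%; 34 steps of the kind a [2+2] cycloreversion of a beta-lactam to an alkene and an isocyanate: +13.8 kcal/mol, 66%. In 97 of every 100 steps of this step's class the bond that stands in C5-C8's place is further along at the saddle point than the one in C9-O1's, in 0 the other way round; in 3 the two are level or no call can be made; in this step C5-C8 is the further along. A next step of this step's class has 11 points to allow for around the class's median: eight of ten or more of its steps keep within that; less far the more downhill that next step is.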